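Two ethyl groups sit on the nitrogen of diethylamine borane, `CC[NH+:1](CC)[BH3-:5]`, and that nitrogen, N1, also carries the hydrogen H1 and the boron B5. As drawn, N1 has a formal positive charge and B5 a formal negative charge. B5 carries three hydrogens, and H5 is one of them. The other molecule is acetaldehyde, `C[CH:6]=[O:8]`. Its carbonyl carbon C6 bears a methyl group and one hydrogen, and its carbonyl oxygen O8 is bonded to C6 alone. Neither molecule contains a ring. So the reacting hydrogens stand on neighbouring atoms of the amine end and the boron end, and the two atoms that receive them are the two ends of the carbonyl group.

The whole change, with its labels, is `CC[NH+:1](CC)[BH3-:5].C[CH:6]=[O:8]>>CC[N:1](CC)[BH2:5].C[CH2:6][OH:8]`. Two bonds form and two break in this one step: H1-N1 breaks and H1-O8 forms, B5-H5 breaks and H5-C6 forms, and C6-O8 drops to a single bond.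

On the boron side the product is diethylaminoborane, `CC[N:1](CC)[BH2:5]`. Both ethyl groups remain on the nitrogen, which now has three substituents: the two ethyl groups and the boron. The boron keeps its other two hydrogens, and neither atom has a formal charge in this drawing. On the carbonyl side the product is ethanol, `C[CH2:6][OH:8]`. The methyl group remains on the former carbonyl carbon, which now carries two hydrogens and a hydroxyl oxygen. The former aldehyde has become a primary alcohol, and the amine borane has become a neutral compound with a boron-nitrogen link. The ethyl and methyl groups keep all their drawn bonds from start to finish.

A card of this reaction's class is counted over 43 reactions that we have computed ourselves, each with a path that joins its two ends; each is, as drawn, a transfer of two hydrogens from an amine borane to a carbonyl group; all of them pair ammonia borane or an amine borane with an aliphatic aldehyde. Energies are electronic energies at ωB97M-V/def2-TZVP//B3LYP-D3(BJ)/def2-SVP in the gas phase; a barrier counts from the separated molecules. On the card the middle eight tenths of the barriers run from 0.8 kcal/mol to 5.4 kcal/mol, around a median of 2.9 kcal/mol. As an estimate for a member left out, the median of the others has a mean absolute error of 1.8 kcal/mol; for 65% of the members it lies within two kcal/mol. For this reaction the estimate, the median of the other members, is 2.9 kcal/mol. Calculated, the barrier is 6.8 kcal/mol. This barrier lies over the upper end of the span in which eight of ten of the card's barriers lie. At 3.9 kcal/mol too low, the estimate's miss is larger than the card's mean error of 1.8 kcal/mol. At the saddle point, for H1-O8 eight of ten of the card's reactions have 1.33 Å to 1.41 Å, the card estimates 1.38 Å, and the calculation gives 1.35 Å; for H5-C6 eight of ten of the card's reactions have 1.36 Å to 1.42 Å, the card estimates 1.40 Å, and the calculation gives 1.35 Å; for H1-N1 eight of ten of the card's reactions have 1.13 Å to 1.16 Å, the card estimates 1.14 Å, and the calculation gives 1.15 Å; for B5-H5 eight of ten of the card's reactions have 1.35 Å to 1.38 Å, the card estimates 1.37 Å, and the calculation gives 1.39 Å. Judged by how far the bond changes have come, the transition state is central.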